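What sits on the atoms that must react? The step as drawn is `C1[CH:3]=[CH:1][CH:6]=[CH:4]1.CC[C:9]#[C:2]C(=O)C(F)(F)F>>CC[C:9]1=[C:2](C(=O)C(F)(F)F)[C@@H:4]2C[C@H:3]1[CH:1]=[CH:6]2`. C9 carries an ethyl group, C2 carries the acyl group of a trifluoromethyl ketone, and a triple bond joins these two carbons. In the five-membered ring of the other molecule, C3 and C4 each carry one hydrogen and both are bonded to the methylene carbon, while C1 and C6 complete the ring on the other side.

What must change? Two bonds form, C3-C9 and C4-C2. C3-C1 drops to a single bond, C6-C4 drops to a single bond, C1-C6 rises to a double bond, and C9-C2 drops to a double bond. At the saddle point the reacting atoms form a ring of six atoms.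

As drawn, from left to right, this step is a Diels-Alder reaction with an alkyne as the dienophile. Turning an acyl group about its bond to the alkyne carbon can give more than one saddle point, and only one of them is given here, so its barrier is not shown to be the lowest; a check of eight reactions of amide, aldehyde, trifluoromethyl ketone and diester alkynes (b3lyp-d3bj with def2-svp, up to five starts each) found two to four, the two lowest about the same in height on six, close on two.

What has to be known before any height is quoted? First, where the structures come from. The saddle point and the minima on both sides were optimised at B3LYP-D3(BJ)/def2-SVP, and each other level named below is a single point on those structures. Two questions are open. How high does this saddle point stand above the separated molecules? And how far does that height differ from level to level?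

From here on, unless the sentence names something else, read every energy as electronic energy at B3LYP-D3(BJ)/def2-SVP in the gas phase and every barrier as measured from the separated molecules. For the saddle point, the calculation gives a 6.5 kcal/mol barrier above the separated molecules, in electronic energy at B3LYP-D3(BJ)/def2-SVP in the gas phase. What do the single points give? The first of them yields a 10.1 kcal/mol barrier above the separated molecules, in electronic energy at B3LYP-D3(BJ)/def2-TZVP//B3LYP-D3(BJ)/def2-SVP in the gas phase. The second comes to an 11.1 kcal/mol barrier above the separated molecules, in electronic energy at M06-2X/6-311+G(d,p)//B3LYP-D3(BJ)/def2-SVP in the gas phase. Then comes a 13.4 kcal/mol barrier above the separated molecules, in electronic energy at M06-2X/def2-TZVP//B3LYP-D3(BJ)/def2-SVP in the gas phase. The remaining one gives a 13.6 kcal/mol barrier above the separated molecules, in electronic energy at ωB97M-V/def2-TZVP//B3LYP-D3(BJ)/def2-SVP in the gas phase.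

Now the two ends of the path: what separates the reactants from the product? The optimised minima yield a reaction energy that comes to -41.9 kcal/mol between the separate, relaxed molecules of the two sides, in electronic energy at B3LYP-D3(BJ)/def2-SVP in the gas phase. The single points follow in the same sequence, opening with a reaction energy that comes to -33.1 kcal/mol between the separate, relaxed molecules of the two sides, in electronic energy at B3LYP-D3(BJ)/def2-TZVP//B3LYP-D3(BJ)/def2-SVP in the gas phase. Next stands a reaction energy that comes to -39.7 kcal/mol between the separate, relaxed molecules of the two sides, in electronic energy at M06-2X/6-311+G(d,p)//B3LYP-D3(BJ)/def2-SVP in the gas phase. Then comes a reaction energy that comes to -36.6 kcal/mol between the separate, relaxed molecules of the two sides, in electronic energy at M06-2X/def2-TZVP//B3LYP-D3(BJ)/def2-SVP in the gas phase. The sequence closes with a reaction energy that comes to -40.9 kcal/mol between the separate, relaxed molecules of the two sides, in electronic energy at ωB97M-V/def2-TZVP//B3LYP-D3(BJ)/def2-SVP in the gas phase.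

One question remains: how large is each shift of the barrier against the level of the optimisation? Taking the levels in the sequence used so far, with B3LYP-D3(BJ)/def2-SVP as the reference, B3LYP-D3(BJ)/def2-TZVP//B3LYP-D3(BJ)/def2-SVP gives a barrier, counted from the separated molecules, that is 3.6 kcal/mol higher, in electronic energy in the gas phase. For the next single point, with B3LYP-D3(BJ)/def2-SVP as the reference, M06-2X/6-311+G(d,p)//B3LYP-D3(BJ)/def2-SVP gives a barrier, counted from the separated molecules, that is 4.6 kcal/mol higher, in electronic energy in the gas phase. The one after that has its own figure: with B3LYP-D3(BJ)/def2-SVP as the reference, M06-2X/def2-TZVP//B3LYP-D3(BJ)/def2-SVP gives a barrier, counted from the separated molecules, that is 6.9 kcal/mol higher, in electronic energy in the gas phase. Finally, with B3LYP-D3(BJ)/def2-SVP as the reference, ωB97M-V/def2-TZVP//B3LYP-D3(BJ)/def2-SVP gives a barrier, counted from the separated molecules, that is 7.1 kcal/mol higher, in electronic energy in the gas phase.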